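`COC(=O)C1CCC[C:3](=[O+:5][O-:9])[CH2:7]CC1`

Let's start with what you can read straight off the drawing. You have one ring of eight carbon atoms, and one of those carbons carries an ester group. Walk round the ring from that carbon past three methylene groups, either way, and you arrive at C3. C3 bears no hydrogen. It is double-bonded to O5, which carries the formal positive charge, and O5 is joined to O9, which carries the formal negative charge. So the group on C3 is a carbonyl oxide. Right next to C3 stands C7, a ring methylene group, and one of its two hydrogens is H7.

Now write out the step: `COC(=O)C1CCC[C:3](=[O+:5][O-:9])[CH2:7]CC1>>COC(=O)[C@@H]1CCC/[C:3]([O:5][OH:9])=[CH:7]\CC1`. Read across the arrow with me. H7-O9 forms and H7-C7 breaks. C3-O5 drops to a single bond and C7-C3 rises to a double bond. O5 and O9 stay joined on both sides, C7 keeps its other hydrogen, and the ester group stands on a carbon that none of these bonds touches. On the right, then, C3 carries a hydroperoxide group and belongs to a ring alkene.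

As drawn, from left to right, this step is a 1,4-shift of a hydrogen from the syn alkyl group of a carbonyl oxide to its end oxygen.

Hydrogen shifts across the eight-membered ring were not computed, so the 1,4-shift is not shown to be the fastest path of this carbonyl oxide.

Now for the path itself. Along the path the bonds change in one stage. Two conventions before you meet any numbers. For the energies, unless something else is named, barriers are counted from the minimum at the reactant end of the path and given in electronic energy, in the gas phase, at B3LYP-D3(BJ)/def2-SVP. For the bonds, the bond orders are of Wiberg's kind, in the IAO basis.

Keep your eye on H7, the atom that C7 gives up and O9 takes. Where does H7 stand near the start of the stretch? In the calculation, the point at 3% of the stretch of the path in which the bonds change has an electronic energy at B3LYP-D3(BJ)/def2-SVP in the gas phase of 4.3 kcal/mol above the minimum at the reactant end of the path, with 1.86 Å for H7-O9 (bond order 0.07), 1.12 Å for H7-C7 (0.84).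

Where does the transition state lie? The transition state is reached at 33% of the stretch of the path in which the bonds change.

And how high is it? The calculation gives a barrier that comes to 14.6 kcal/mol in electronic energy above the minimum at the reactant end of the path at B3LYP-D3(BJ)/def2-SVP in the gas phase. Beside it stands a barrier that comes to 14.7 kcal/mol in electronic energy above the minimum at the reactant end of the path at ωB97M-V/def2-TZVP//B3LYP-D3(BJ)/def2-SVP in the gas phase.

What kind of transition state do you have, then, judged by the two bonds to H7? Early or late is judged here by the bond orders: on average the two forming and breaking bonds have come 43% of their way at the transition state (early under 40%, late over 60%), which makes it central; the place on the way, in per cent of the stretch, is a second measure.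

Now turn back to O9 and C7. Where does H7 stand further along the path? On the computed path, the point at 50% of the stretch of the path in which the bonds change has an electronic energy at B3LYP-D3(BJ)/def2-SVP in the gas phase of 6.6 kcal/mol above the minimum at the reactant end of the path, with 1.08 Å for H7-O9 (bond order 0.64), 1.59 Å for H7-C7 (0.20).

The path goes on beyond the point at 50% of that stretch: the energy there is still 21.4 kcal/mol above the minimum at the product end of the path. Your closing number is a -14.8 kcal/mol reaction energy in electronic energy between the minima at the two ends of the path at B3LYP-D3(BJ)/def2-SVP in the gas phase.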